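Five atoms make up the ring in which the bonds change, three from one molecule and two from the other: `[CH2:6]=[NH+:4][CH2-:3].CN(C)C(=O)[C:1]#[CH:2]>>CN(C)C(=O)[C:1]1=[CH:2][CH2:6][NH:4][CH2:3]1`.

The step drawn here, read from left to right, is a 1,3-dipolar cycloaddition of an azomethine ylide to an alkyne.

What are the two molecules on the left? The ylide is a chain of three heavy atoms, with C6 and N4 sharing a double bond. N4 carries the formal positive charge and C3, at the other end of the chain, the formal negative charge. The alkyne has its triple bond between C1 and C2.

What stands on the right? One neutral molecule: a five-membered ring with a single nitrogen, N4, which carries a hydrogen, and a single carbon-carbon double bond, between C1 and C2.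

Which bonds are new? Two bonds form, C6-C2 and C3-C1, and each joins one end of the ylide to one carbon of the alkyne.

Which bonds are gone? As drawn, no pair of atoms loses its link altogether. C6-N4 drops to a single bond, and C2-C1 drops from a triple to a double bond. Both formal charges are gone from the product.

What sits at the reacting atoms? The two alkyne carbons differ: C1 bears the dimethylamide group through its carbonyl carbon, and C2 bears one hydrogen. C6 and C3 each bear two hydrogens.

The geometries, the harmonic frequencies and the energies all come from one level, B3LYP-D3(BJ)/def2-SVP in the gas phase; the class is one in which two molecules become one; for both reaction energies the reactant side's energy is taken off the product side's: a difference between the separate, relaxed molecules of the two sides; 298.15 K, every species an ideal gas at 1 atm.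

This step's reaction energy is -85.0 kcal/mol in electronic energy and -66.7 kcal/mol in free energy: a correction of +18.3 kcal/mol.

+14.0 kcal/mol is the entropy term by itself: two freely moving molecules have become one, which trades translation and rotation for vibration; the remaining +4.3 kcal/mol of the correction comes from zero-point energy and thermal enthalpy.

Leaving the class aside and counting all 22,021 computed steps in which two molecules become one, none larger than 28 non-hydrogen atoms, the corrections have their median at +18.1 kcal/mol; +16.1 kcal/mol to +19.7 kcal/mol holds four in five; a step of an unknown class can go by this: add 18.1 kcal/mol to its electronic reaction energy, give or take 2.0 kcal/mol. That count is mostly of cycloadditions, though, and a whole class of any kind can lie outside its margin, often at about 15 kcal/mol.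

Within the class, over 482 counted steps, the correction has its median at +17.9 kcal/mol; +16.3 kcal/mol to +19.5 kcal/mol holds four of five; this step's own correction lies inside that range.

With the class known, add 17.9 kcal/mol to a further step's electronic reaction energy to get the one in free energy, with a margin of 1.6 kcal/mol, that range's farthest reach from its median; neither margin says how accurate a reaction energy is at this level: each measures the spread of the correction.

For this step the coarser estimate is -66.9 kcal/mol, the computed value -66.7 kcal/mol: 0.2 kcal/mol away, inside the coarser rule's margin of 2.0 kcal/mol.

The class's rule on this step: -85.0 kcal/mol plus 17.9 kcal/mol gives -67.1 kcal/mol, 0.4 kcal/mol from the computed -66.7 kcal/mol, inside the class's margin of 1.6 kcal/mol; the nearer estimate is the coarser one.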